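`O=[C:1]1[CH2:9][C@:3](c2ccccc2)(C2CCC2)[O:2]1`

C3 carries a phenyl ring and a cyclobutyl ring, and it is the stereocentre of `O=[C:1]1[CH2:9][C@:3](c2ccccc2)(C2CCC2)[O:2]1`; its other two bonds go to C9 and O2 inside the four-membered ring. Next door, C9 is a plain methylene with two hydrogens, sitting between C3 and C1. C1 is the carbonyl carbon: it has its exocyclic oxygen doubly bound and is singly bound to O2 and C9. Note to self: going round the ring, the order is C1, C9, C3, O2, and the bond from O2 back to C1 closes it. The whole reaction as drawn: `O=[C:1]1[CH2:9][C@:3](c2ccccc2)(C2CCC2)[O:2]1>>O=[C:1]=[O:2].c1ccc([C:3](C2CCC2)=[CH2:9])cc1`. The step drawn here, read from left to right, is a loss of carbon dioxide from a beta-lactone ([2+2] cycloreversion to an alkene).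

The bookkeeping goes round that ring. C9-C1 and C3-O2 are the two bonds that break, and they lie opposite each other in the drawing. The other two ring bonds stay in place and change order. C9-C3 rises to a double bond. O2-C1 rises to a double bond. The phenyl and cyclobutyl rings are spectators, with none of their bonds on the list of changes, and the exocyclic oxygen stays doubly bound to C1. What comes out is two molecules. C1 now has two doubly bound oxygens, one of them O2, and that is carbon dioxide, `O=C=O`. The other product is the alkene `[CH2:9]=[C:3](c1ccccc1)C1CCC1`, with a new double bond between C3, which bears the phenyl and cyclobutyl rings and is a stereocentre no longer, and C9, now a terminal methylene.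

Gas phase, electronic energies, barriers from the reactant at its lowest located minimum; the geometries come from B3LYP-D3(BJ)/def2-SVP. 32.0 kcal/mol at B3LYP-D3(BJ)/def2-SVP, 37.8 kcal/mol at ωB97M-V/def2-TZVP: this step's barrier moves by +5.8 kcal/mol between the two. Eight of ten of the 166 steps of its class computed alike show a move between +4.3 kcal/mol and +8.0 kcal/mol, with a median of +6.4 kcal/mol: this step lies inside that span. For a next step of this class computed alike: add the class's median to the barrier at B3LYP-D3(BJ)/def2-SVP and allow for 2.1 kcal/mol: so near the sum came to the barrier at ωB97M-V/def2-TZVP in eight of ten or more of these steps. For this step the sum is 38.4 kcal/mol and the barrier at ωB97M-V/def2-TZVP 37.8 kcal/mol: 0.6 kcal/mol apart, within the allowance.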